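Let us begin with what stays the same in both reactions, and put the parent on the board: `[CH:5]#[N+:1][CH2-:7].[CH2:3]=[O:6]>>[CH:5]1=[N:1][CH2:7][O:6][CH2:3]1`. Read along the chain of the first molecule. C5 carries a triple bond to N1, N1 bears the formal positive charge, and the methylene carbon C7 bears the formal negative charge. The partner in both reactions is `[CH2:3]=[O:6]`, with C3 double-bonded to O6. Two bonds form, C5-C3 and C7-O6. C3-O6 drops to a single bond, and C5-N1 drops to a double bond. The chain and the partner end up as one ring, and the drawn product `C1=NCOC1` has five ring atoms.

Now the one change. In the hydrogen member C5 bears a hydrogen atom. In the 4-fluorophenyl member we replace that hydrogen with a benzene ring, giving `[CH2-:7][N+:1]#[C:5]c1ccc(F)cc1`, and the fluorine stands on the ring carbon opposite the point of attachment. Everything else on the board stays untouched. Where does the change sit? It sits directly on C5, an atom that gains a bond, and C7 lies two bonds away along the chain.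

That leaves us a few open questions. What does the new group do to the barrier? What happens at C5-C3, the bond at its own carbon? Does anything reach C7-O6, at the other end of the chain? And where does the step end in each member?

We take the barrier to begin with, and here the level is ωB97M-V/def2-TZVP//B3LYP-D3(BJ)/def2-SVP in the gas phase, energies are told in electronic energy and a barrier is measured from the separated molecules, save where something else is named. Going across the pair, from the hydrogen member to the 4-fluorophenyl member the barrier in electronic energy above the separated molecules at ωB97M-V/def2-TZVP//B3LYP-D3(BJ)/def2-SVP in the gas phase goes down by 1.1 kcal/mol, from -1.7 kcal/mol to -2.8 kcal/mol.

Next we look at the two saddle points side by side, and bond orders are Wiberg bond orders in the IAO basis, at B3LYP-D3(BJ)/def2-SVP. How far along the path does each one stand? In the calculation, the transition state is early in both members. We turn now to C5-C3, the bond on the substituted carbon, and then to how far each new bond has come. For these, the two members are about the same in the C5-C3 distance, the share of its change in bond order that C5-C3 has made and the share of its change in bond order that C7-O6 has made, all at the transition state.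

Now the other new bond, at the end of the chain, at C7. The optimised structures separate here: C7-O6 at the transition state of the hydrogen member, 2.44 Å, is shorter than that bond at the transition state of the 4-fluorophenyl member, 2.52 Å.

Where does each path finish? Comparing the two products with their starting molecules, the reaction energy in electronic energy between the separate, relaxed molecules of the two sides at ωB97M-V/def2-TZVP//B3LYP-D3(BJ)/def2-SVP in the gas phase for the hydrogen member, -65.6 kcal/mol, is higher than that for the 4-fluorophenyl member, -67.3 kcal/mol.

Does the C7-O6 distance at the transition state go along with the barrier in this pair?

In this pair the lower barrier in electronic energy above the separated molecules at ωB97M-V/def2-TZVP//B3LYP-D3(BJ)/def2-SVP in the gas phase goes with the longer C7-O6 distance at the transition state.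

One further pair of energies remains on the board. The barrier in electronic energy above the separated molecules at B3LYP-D3(BJ)/def2-SVP in the gas phase for the 4-fluorophenyl member, -4.9 kcal/mol, is lower than that for the hydrogen member, -3.1 kcal/mol.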